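The question: how do the two ring-opening paths from one azetine-type starting structure, one leading to the E-imine and one to the Z-imine, compare in their transition states and their barriers?

Both paths start from the same molecule, `CC[C@@H:4]1[CH2:2][C:7](c2ccccc2)=[N:9]1`. The starting structure is a four-membered ring that holds one nitrogen atom. Its members are C2, C4, C7 and N9. C2 is a methylene group bonded to C4 and C7, C4 bears the ethyl group and is bonded to N9, and C7 bears the phenyl group and is joined to N9 by a double bond.

The bond changes are the same on both paths. C2-C4 breaks and the ring opens. C7-N9 drops to a single bond, C2-C7 rises to a double bond, and N9-C4 rises to a double bond. C2 ends up as a terminal methylene group on C7, and N9 links C7 and C4 in an open chain. The phenyl ring stays untouched.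

The fork therefore lies in the name of the product alone, at the new double bond N9-C4: the E-imine `C=C(/N=C/CC)c1ccccc1` on one path and the Z-imine `C=C(/N=C\CC)c1ccccc1` on the other.

Three questions are open. How stretched is C2-C4 at each transition state? How far has its bond order moved there? How high is each barrier?

The bond orders are of Wiberg's kind, in the IAO basis, at B3LYP-D3(BJ)/def2-SVP. The optimised saddle point of the E-imine path shows C2-C4 measuring 2.12 Å at the E-imine transition state, and C2-C4 has covered 45% of the way to its product bond order. The Z-imine path, followed in the same way, shows C2-C4 measuring 2.16 Å at the Z-imine transition state, and C2-C4 has covered 47% of the way to its product bond order.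

Now the heights of the two saddle points. The level is ωB97M-V/def2-TZVP//B3LYP-D3(BJ)/def2-SVP in the gas phase and the energies are given in electronic energy, unless something else is named; a barrier is counted from the reactant at its lowest located minimum. Setting the two paths side by side, from the E-imine path to the Z-imine path the barrier in electronic energy above the reactant at its lowest located minimum at ωB97M-V/def2-TZVP//B3LYP-D3(BJ)/def2-SVP in the gas phase goes up by 5.9 kcal/mol, from 35.7 kcal/mol to 41.6 kcal/mol. With both barriers in place, the E-imine path is favoured over the Z-imine path, of the paths computed.

What sets the two transition states apart? Begin with the breaking bond and its length at each saddle point: C2-C4 at the E-imine transition state, 2.12 Å, is shorter than that bond at the Z-imine transition state, 2.16 Å. And how do the two compare in bond order? The share of its change in bond order that C2-C4 has made at the E-imine transition state, 45%, and that at the Z-imine transition state, 47%, are about the same. Where do the saddle points stand along their paths? The transition state is central in both paths.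

How do the two products compare, each taken from the same ring? The reaction energy in electronic energy between the separate, relaxed molecules of the two sides at ωB97M-V/def2-TZVP//B3LYP-D3(BJ)/def2-SVP in the gas phase on the Z-imine path, 2.6 kcal/mol, is higher than that on the E-imine path, 0.3 kcal/mol.

How does the gap look with the method that supplied the geometries? The barrier in electronic energy above the reactant at its lowest located minimum at B3LYP-D3(BJ)/def2-SVP in the gas phase on the Z-imine path, 38.4 kcal/mol, is higher than that on the E-imine path, 33.0 kcal/mol.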